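Bonds to make in `C[CH:1]=[C:4]=O.FC=[C:9]=[O:5]>>C[C@@H:1]1[C:4](=O)[O:5]/[C:9]1=C\F`: C1-C9 and C4-O5. Nothing breaks outright, so the other two changes are changes of order: C1-C4 drops to a single bond and C9-O5 drops to a single bond.

Now, who is who. The left-hand molecule is methyl ketene: C1 carries the methyl group and one hydrogen, C4 is the central carbon, and C4 also holds an unlabelled oxygen. The right-hand molecule is fluoro ketene, built the same way: C9 is the central carbon, O5 is its oxygen, and the unlabelled end carbon carries fluorine and one hydrogen.

Watch the pairing, it is crosswise. The end carbon C1 of one molecule joins the central carbon C9 of the other, while the central carbon C4 joins the oxygen O5. Walk round the product to check: from C1 to C4, from C4 to O5, from O5 to C9, and from C9 back to C1. Read as drawn, the product holds a ring of four atoms, three carbons and one oxygen.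

Valence check, atom by atom. C1 ends with four single bonds: to the methyl group, the hydrogen, C4 and C9. C4 keeps its double bond to the unlabelled oxygen and is the carbonyl carbon of a ring ester group, with O5 as the ring oxygen. O5 has two single bonds, to C4 and C9. C9 keeps its double bond to the fluorine-bearing carbon, which stands outside the ring. Each ketene therefore spends one of its two double bonds: the methyl ketene the one at C1, the fluoro ketene the one at O5. No atom carries a formal charge on either side of the arrow. The drawn product also fixes a configuration at C1 and at the double bond outside the ring.

No structure was relaxed in a solvent: each number there rests on single points at the gas-phase geometries and is set against the gas phase; energies are electronic, at B3LYP-D3(BJ)/def2-SVP, the barrier counted from the complex of the two partners; 0.5 kcal/mol or less counts as about the same. For this ring closure, the calculation arrives at a barrier of 11.8 kcal/mol in the gas phase. Acetonitrile lowers the barrier by 9.1 kcal/mol in the conductor-like model and lowers it by 9.2 kcal/mol in SMD. Toluene lowers the barrier by 4.8 kcal/mol in the conductor-like model and lowers it by 4.3 kcal/mol in SMD. In the conductor-like model the barrier comes out 4.3 kcal/mol lower in acetonitrile than in toluene. The charges are IAO charges. The labelled atoms are C1 and C4 of the methyl ketene and C9 and O5 of the fluoro ketene; C1-C9 and C4-O5 form, and C1-C4 and C9-O5 each drop to a single bond. Signs aside, the labelled atoms bear about as much charge at the transition state as at the reactant end of the path. Take 100 steps computed alike whose labelled atoms bear about as much charge, signs aside, at the transition state: acetonitrile in the conductor-like model lowers the barrier in 48 of them, leaves it about the same in 35 and raises it in 17; this step is among the 48 with the lower barrier; in SMD acetonitrile lowers this step's barrier.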